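For the bonds that have to be made and broken, start from the labelled drawing: `CC[CH2:8][C:4](=[O:9])[N-:2][N+:7](C)(C)C>>CC[CH2:8][N:2]=[C:4]=[O:9].C[N:7](C)C`. The step drawn here, read from left to right, is a Curtius-type rearrangement of an N-acyl aminimide, the carbon group passing from the acyl carbon to nitrogen as the tertiary amine leaves. C8-N2 forms; C8-C4 and N2-N7 break. The reactant, `CC[CH2:8][C:4](=[O:9])[N-:2][N+:7](C)(C)C`, is a single neutral molecule with formal charges on two neighbouring atoms: N2 is negative and N7 is positive. N2 bears two groups, the acyl carbon C4 and the ammonium nitrogen N7, and carries no hydrogen. N7 bears three methyl groups in addition to N2. C4 is a carbonyl carbon, double-bonded to O9 and single-bonded to N2 and C8. C8 is the methylene end of the propyl group on C4, and its other carbon neighbour is an ethyl group. On the product side stand two neutral molecules with no formal charges. C4-N2 rises to a double bond. In the isocyanate `CC[CH2:8][N:2]=[C:4]=[O:9]`, C4 now bears double bonds to N2 and O9, and N2 bears C8. N7 is now the neutral nitrogen of trimethylamine, `C[N:7](C)C`. In this class one molecule passes through the saddle point; level, geometries and harmonic frequencies: B3LYP-D3(BJ)/def2-SVP, gas phase; both barriers count from the reactant at its lowest located minimum. A barrier with zero-point energy is the electronic barrier plus the change in the energy that vibrations retain at absolute zero. This step's barrier goes from 33.2 kcal/mol in electronic energy to 29.2 kcal/mol with zero-point energy: by -4.0 kcal/mol. The median of the corrections over 33 counted steps of this class is -4.0 kcal/mol; between -4.2 kcal/mol and -3.9 kcal/mol lie four of five; the step told here lies inside that range. To estimate a further step of this class, take 4.0 kcal/mol off its electronic barrier and expect to be within 0.2 kcal/mol, as for at least four in five counted steps. Checked on this step itself: 29.2 kcal/mol from the rule, 29.2 kcal/mol from the calculation, a distance of 0.0 kcal/mol, inside the margin.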